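`C/[N:6]=[C:4](\c1cccc([N+](=O)[O-])c1)[N:5]=[N+:7]=[N-:2]>>C[n:6]1[c:4](-c2cccc([N+](=O)[O-])c2)[n:5][n:7][n:2]1`

`CC(C)/[C:4](=[N:6]\C)[N:5]=[N+:7]=[N-:2]>>CC(C)[c:4]1[n:6](C)[n:2][n:7][n:5]1`

Taken from left to right as drawn, the one reaction is an azide-tetrazole ring closure and so is the other.

The single change between the two structures is the group on C4: a 3-nitrophenyl group in the 3-nitrophenyl member, an isopropyl group in the isopropyl member. On the left-hand side of each reaction stands an open chain. In it C4 carries a double bond to N6, which bears a methyl group, and a single bond to N5, one end of the azide unit N5, N7, N2; N7 has a formal positive charge and N2, the other end, a formal negative charge. On the right-hand side of each reaction stands a tetrazole. Its ring has five atoms, one carbon and four nitrogens. The right-hand side has one bond that the left-hand side lacks: N6-N2, which closes the ring N6, C4, N5, N7, N2 and gives N6 three neighbours. Every atom of the left-hand side keeps the neighbours it had, and no bond is gone. C4-N5 gains double-bond character, N6-C4 and N5-N7 each drop to a single bond, and the formal charges on N7 and N2 are absent from the right-hand side. On both sides the changed group is bonded directly to C4, an atom whose bonds change, and stands next to N5 and N6. In the 3-nitrophenyl member a benzene ring carbon is bonded to C4, and the nitro group sits two ring bonds away from that carbon. In the isopropyl member the carbon bonded to C4 carries two methyl groups.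

A difference of 1.0 kcal/mol or less is too close to call; above that, the lower reaction energy is the more negative or less positive one; the reaction energies compared are electronic ones, from the single level B3LYP-D3(BJ)/def2-SVP; a reaction energy is, for both members, the difference between the reactant and the product, each at its lowest located minimum, left-hand side subtracted from right-hand side; the structures of reactants and products were optimised once, in the gas phase, and both media use them. For the reaction energy in the gas phase the calculation returns -18.1 kcal/mol for the 3-nitrophenyl member and -17.0 kcal/mol for the isopropyl member; the difference comes to 1.1 kcal/mol, and the lower value belongs to the 3-nitrophenyl member. The reaction energies in a conductor-like polarizable continuum model of toluene are -21.0 kcal/mol (the 3-nitrophenyl member) and -20.8 kcal/mol (the isopropyl member): a difference of 0.2 kcal/mol, too close to call. Run the isopropyl member's reaction forwards and the 3-nitrophenyl member's backwards, on paper: the energy of that exchange is the isopropyl member's reaction energy less the 3-nitrophenyl member's. Between the gas phase and the conductor-like model of toluene the shifts in reaction energy are -2.9 kcal/mol for the 3-nitrophenyl member, -3.8 kcal/mol for the isopropyl member: the difference goes from +1.1 kcal/mol to +0.2 kcal/mol, a change of 0.9 kcal/mol. For 217 pairs from 176 reactions of the class, the median shift of a reaction energy is 3.1 kcal/mol in size, the median change of a difference 0.2 kcal/mol; eight in ten differences change by 0.4 kcal/mol or less; for the 57 pairs that can be ranked in the gas phase, the ranking in the conductor-like model of toluene is the same in 47, reversed in none and too close to call in 10; this pair is part of that count. Looking ahead to the next pair of this class, the difference in the gas phase is kept as the estimate in the conductor-like model of toluene, with 0.4 kcal/mol either way covering eight cases out of ten; the lower member stays the lower in 47 of 57 pairs that can be ranked; the 0.2 kcal/mol of a difference compares with 3.1 kcal/mol for a reaction energy on its own: at least double; the 0.4 kcal/mol reflects how the differences scatter, not how accurate the continuum model is. For this pair the rule is off by 0.9 kcal/mol, a miss outside the 0.4 kcal/mol that covers eight pairs in ten; in the gas phase the lower reaction energy belongs to the 3-nitrophenyl member; in the conductor-like model of toluene the call is too close.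

How often such an estimate holds was counted on some computed cases of the class; for further cases it may hold less often.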